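The question is which bonds change in `F[C@@H:5]1[CH2:10][C@H:1]2[CH:3]=[CH:2][C@@H:4]1[CH:8]=[CH:6]2>>F[CH:5]=[CH2:10].[cH:1]1[cH:3][cH:2][cH:4][cH:8][cH:6]1` and how high the barrier of this step is. The reactant `F[C@@H:5]1[CH2:10][C@H:1]2[CH:3]=[CH:2][C@@H:4]1[CH:8]=[CH:6]2` bears one substituent, a fluorine on C5, and C5 also carries one hydrogen; C5 is bonded to the bridgehead C4, and its neighbour C10 is a methylene bonded to the other bridgehead, C1. As drawn, from left to right, this step is a retro-Diels-Alder loss of an alkene from a bicyclooctadiene to an arene.

Read from the structure, the reactant has two bridgehead carbons, C1 and C4, each bearing one hydrogen, and three bridges of two carbons each run between them. Two of these bridges are alkene units, C3-C2 and C8-C6, and every carbon in them bears one hydrogen and no substituent. The third bridge is saturated and consists of C10 and C5. Any two bridges close a six-membered ring with the bridgeheads. The fluorine is the only heteroatom in the molecule, and it stands on the saturated bridge, on the carbon joined to C4. C1, C4 and C5 are drawn as stereocentres.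

Two bonds break, C1-C10 and C4-C5, one at each bridgehead. These are the two links of the saturated bridge to the rest of the cage. C5-C10 remains and rises to a double bond. Its two carbons leave as `[CH2:10]=[CH:5]F`, fluoroethene, with the fluorine and one hydrogen on C5 and two hydrogens on C10. The other six carbons make up `[cH:1]1[cH:3][cH:2][cH:4][cH:8][cH:6]1`: the new ring is benzene, in which the drawn double bonds C3-C2 and C8-C6 and the drawn single bonds C1-C3, C1-C6, C2-C4 and C4-C8 are now equivalent ring bonds, and each ring carbon bears one hydrogen.

Both barriers count from the reactant at its lowest located minimum, at B3LYP-D3(BJ)/def2-SVP in the gas phase, with geometries and harmonic frequencies of that level; in this class one molecule passes through the saddle point. Zero-point energy is what a molecule's vibrations keep at absolute zero; a barrier takes in its change from starting point to saddle point. In electronic energy 31.6 kcal/mol, with zero-point energy 29.0 kcal/mol: this reaction's correction comes to -2.6 kcal/mol. 113 reactions counted for the class: a median correction of -2.7 kcal/mol, four in five between -3.0 kcal/mol and -2.5 kcal/mol. For a further reaction of the class: its electronic barrier less 2.7 kcal/mol, margin 0.3 kcal/mol: enough in at least four of five counted reactions. Here: 28.9 kcal/mol with the median correction, 29.0 kcal/mol by the calculation: 0.1 kcal/mol apart, inside the margin. B3LYP-D3(BJ)/def2-SVP puts this step's electronic barrier too low: on the same geometries ωB97M-V/def2-TZVP gives 39.0 kcal/mol.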